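Student: What barrier does this ring closure have, and how far does that number shift with what surrounds the molecules?

Tutor: Start with what stands on the reacting atoms in the drawing: `CC(C)/[CH:8]=[S+:1]/[O-:2].C/[CH:4]=[CH:6]\C=O>>CC(C)[C@@H:8]1[S:1][O:2][C@@H:6](C=O)[C@H:4]1C`. C8 carries an isopropyl group and one hydrogen, and a double bond joins it to S1. S1 bears a formal plus charge and is bonded to O2, which bears a formal minus charge, so the sulfur-bearing partner offers a chain of three atoms: C8, S1 and O2. In the other partner, C4 carries a methyl group, C6 carries the aldehyde group, and a double bond joins C4 to C6, which gives a unit of two atoms.

Now follow the labels into the product. C8 is bonded to C4 there and O2 is bonded to C6, so the carbon with the isopropyl group stands next to the carbon with the methyl group, and the carbon with the aldehyde group stands next to the oxygen. The ring as drawn runs C8, S1, O2, C6, C4 and back to C8, which makes five ring atoms, with sulfur and oxygen as neighbours. Both formal charges are gone from the product, and S1 stands between C8 and O2 with a single bond to each. Two bonds form, C8-C4 and O2-C6. C8-S1 drops to a single bond, and so does C4-C6. The aldehyde, methyl and isopropyl groups come through as drawn, now as substituents on the ring, and C8, C4 and C6 are drawn as three stereocentres. At the transition state the reacting atoms form a ring of five atoms, and its shape is exo, with the aldehyde's carbonyl group s-cis to the reacting C4-C6 double bond.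

No structure was relaxed in a solvent: each number there rests on single points at the gas-phase geometries and is set against the gas phase; energies are electronic, at B3LYP-D3(BJ)/def2-SVP, the barrier counted from the complex of the two partners; 0.5 kcal/mol or less counts as about the same. This ring closure has a barrier of 18.0 kcal/mol in the gas phase. In acetonitrile the conductor-like model raises the barrier by 0.1 kcal/mol and SMD lowers it by 0.2 kcal/mol: both count as about the same as in the gas phase. In toluene the conductor-like model raises the barrier by 0.1 kcal/mol and SMD lowers it by 0.1 kcal/mol: both count as about the same as in the gas phase. Acetonitrile and toluene leave the barrier about where the other does, 0.0 kcal/mol apart, both in the conductor-like model. By charge is meant the IAO charge. The labelled atoms are C8, S1 and O2 of the sulfur-bearing partner and C4 and C6 of the aldehyde partner, and at them C8-C4 and O2-C6 form and C8-S1 and C4-C6 drop to single bonds. At the transition state the labelled atoms bear 0.45 e less charge, signs aside, than at the reactant end of the path. Take 100 steps computed alike whose labelled atoms bear over 0.10 e less charge, signs aside, at the transition state: acetonitrile in the conductor-like model lowers the barrier in 31 of them, leaves it about the same in 36 and raises it in 33; this step is among the 36 with about the same barrier; in SMD acetonitrile leaves this step's barrier about the same. Oxidised sulfur needs a larger basis than def2-SVP. On the same geometries the more reliable ωB97M-V/def2-TZVP gives this step a gas-phase barrier of 26.6 kcal/mol.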